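A: How high is the barrier in this amide?

B: Start from the drawing. `[c:5]1(c(sc([cH:6]1)C(C)(C)C)NC(=O)Nc1c2c(cccc2)ccc1)[C:3]([N:1]1[CH2:4]CSC[CH2:2]1)=[O:7]`

A: I see a thiophene ring. One carbon beside its sulfur bears a tert-butyl group, and the other carbon beside the sulfur bears a urea whose far nitrogen carries a naphthalene ring. Next to the urea-bearing carbon stands C5, and C6 completes the ring with its single hydrogen.

B: Now go outward from C5. It holds the carbonyl carbon C3, which carries O7 and N1. N1 belongs to a thiomorpholine ring, with C2 and C4 as its ring neighbours and the ring sulfur opposite it.

A: What kind of motion are we following?

B: The motion is a turn about the carbon-nitrogen bond of a tertiary amide.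

A: The moving part is C3-N1, then, with O7 and C5 on the carbon side and C2 and C4 on the nitrogen side. Where do the structures and energies come from?

B: The source of both energies and geometries is a neural network potential named OrbMol v2.

A: The drawing leaves me with three questions. Where do C2 and C4 go? Can the two ends be told apart? Does the thiophene ring stay still while the amide turns?

B: C4 and C2 trade places: C4 is on the side of O7 before the turn, C2 after the turn. The drawing makes C4 and C2 equivalent: the two ends differ only in how the rest is folded. A turn about C5-C3 comes with the motion.

A: How do the ring carbons on N1 stand against O7 along the way?

B: Before the turn the torsion angle O7-C3-N1-C2 is about 145°, at the saddle point 66°, after the turn about 5°. The torsion O7-C3-N1-C4 reads -66° at the saddle point, against about -5° before the turn and about -145° after the turn. At the transition state both groups on N1 lean toward O7, one on each face of the carbonyl plane.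

A: What happens to the bonds around C3?

B: Before the turn C3-N1 is 1.37 Å, at the transition state 1.43 Å, after the turn 1.37 Å. C3-O7 comes to 1.23 Å at the transition state, against 1.24 Å before the turn and 1.24 Å after the turn. C3-C5 is 1.48 Å before the turn, 1.45 Å in the transition state and 1.48 Å after the turn.

A: And what do N1 and the thiophene ring do?

B: Before the turn the angle sum at N1 is 354°, at the saddle point about 340°, after the turn 354°. The twist about C5-C3 (zero when flat) goes from about 30° before the turn to about 0° at the transition state and to about 30° after the turn.

A: What stands behind the source of these shapes?

B: OrbMol v2 was built to copy ωB97M-V/def2-TZVPD.

A: Back to my first question, then. How high is it?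

B: The scale is gas-phase electronic energy, from the first minimum. The path crosses an 11.7 kcal/mol barrier. The path was followed from one starting conformer.

A: How do the two ends compare?

B: End minus start comes to 0.0 kcal/mol, and the two count as level.

A: Were both ways over the top followed?

B: Just one of the two ways over the top was followed.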